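`Br[c:1]1o[cH:9][cH:2][cH:3]1.O=C1C=CC(=O)[CH:6]=[C:10]1F`

What can be read off the drawings before any number is asked for? The diene is `Br[c:1]1o[cH:9][cH:2][cH:3]1`: a five-membered ring with one oxygen, whose two ends are C1, which carries bromine, and C9, which carries hydrogen. Its partner is `O=C1C=C(F)C(=O)[CH:4]=[CH:11]1`, a six-membered ring with two carbonyl groups and two ring double bonds. One of these, C4-C11, bears only hydrogens. The other is labelled C6-C10 in `O=C1C=CC(=O)[CH:6]=[C:10]1F`, and C10 bears fluorine.

Which forks does that open? Path 1, path 2, path 3 and path 4 use C4-C11. Path 5, path 6, path 7 and path 8 use C6-C10. On path 3 and path 4 the new bonds are C1-C4 and C9-C11, on path 1 and path 2 C1-C11 and C9-C4. On path 7 and path 8 C1-C6 and C9-C10 form, on path 5 and path 6 C1-C10 and C9-C6 form. Within each of these pairs one approach is endo (path 1, path 3, path 5, path 7) and the other exo, and in each case the reacting atoms make a ring of six atoms at the transition state.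

What would one say from the structures alone? The forecaster reasoned that the alkene without fluorine should react with smaller barriers than the fluorinated one. It reasoned that joining the bromine-bearing C1 to the fluorine-bearing C10 would put two fully substituted carbons side by side and should be the worst case. For the unsubstituted alkene the forecaster thought C9 the more nucleophilic end of the furan and C11 the more electrophilic quinone carbon, so that path 3 and path 4 should come before path 1 and path 2. Within each pair it expected endo before exo.

An energy scale has to be fixed now: unless something else is named, an energy here is an electronic energy at ωB97M-V/def2-TZVP on geometries from B3LYP-D3(BJ)/def2-SVP in the gas phase, and a barrier is counted from the separated molecules. On the ranking, the blind forecast that the barriers would rise in the order path 3, path 4, path 1, path 2, path 7, path 8, path 5 and path 6 does not hold: in rising order of the barrier in electronic energy above the separated molecules at ωB97M-V/def2-TZVP//B3LYP-D3(BJ)/def2-SVP in the gas phase: path 1, 13.8 kcal/mol, and path 3, 13.9 kcal/mol, about the same; path 4, 15.6 kcal/mol, and path 2, 15.7 kcal/mol, about the same; path 7, 17.7 kcal/mol, and path 8, 17.9 kcal/mol, and path 5, 18.1 kcal/mol, and path 6, 18.2 kcal/mol, about the same.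

How wide is the whole spread? The calculation finds a range of 4.4 kcal/mol between the lowest and the highest value of the barrier in electronic energy above the separated molecules at ωB97M-V/def2-TZVP//B3LYP-D3(BJ)/def2-SVP in the gas phase in the series. How far apart are the two endo paths on C4-C11? Here the barrier in electronic energy above the separated molecules at ωB97M-V/def2-TZVP//B3LYP-D3(BJ)/def2-SVP in the gas phase of path 3 and that of path 1 lie 0.1 kcal/mol apart, which counts as about the same, and path 1 and path 3 lie too close to name a winner.

What do the saddle points look like? A word on measure is needed: the bond orders are of Wiberg's kind, in the IAO basis, at B3LYP-D3(BJ)/def2-SVP. In the optimised geometry C9-C4 at the transition state of path 1, 2.05 Å, is shorter than C1-C11, 2.09 Å, and at the transition state of path 1, C9-C4 and C1-C11 are about equally far along. For the other regiochemistry C9-C11 at the transition state of path 3, 1.96 Å, is shorter than C1-C4, 2.21 Å; its exo partner has C1-C4 at 2.32 Å and C9-C11 at 1.93 Å at the transition state of path 4, and at the transition state of path 4, C1-C4 is less advanced than C9-C11. On the fluorinated alkene C9-C10 at the transition state of path 8, 1.93 Å, is shorter than C1-C6, 2.29 Å, and at the transition state of path 8, C1-C6 is less advanced than C9-C10. Where C1 meets C10, C1-C10 at the transition state of path 6, 2.35 Å, is longer than C9-C6, 1.91 Å. As to position along the path, the transition state is central in all eight paths.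

Does the reaction energy go along with the barrier here?

Among the eight paths, in every pair that differs in both, the lower barrier in electronic energy above the separated molecules at ωB97M-V/def2-TZVP//B3LYP-D3(BJ)/def2-SVP in the gas phase goes with the lower reaction energy between the separate, relaxed molecules of the two sides; in four further pairs the barrier differs though the reaction energy does not.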